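What could the forecaster see? It had the drawn structures and the bonds that change, and nothing that a calculation would supply: no energy, no length, no bond order. The reaction as drawn is `c1(cccn[c:7]1[Cl:8])-c1nc(sc1)-c1c(sc(/C(N)=N\[H])c1)SC.c1ccc[c:5](c1)[O-:2]>>c1(-c2c(sc(c2)/C(=N\[H])N)SC)nc(-c2[c:7](nccc2)[O:2][c:5]2ccccc2)cs1.[Cl-:8]`. In kind, the step is an attack of an anionic nucleophile at an aromatic carbon that carries a halogen. In the substrate, C7 bears Cl8 and stands beside a ring nitrogen, and the phenoxide carries its charge on O2. Between the two sides, C7-O2 forms and C7-Cl8 breaks.

From these structures alone, what should the barrier be? The forecaster reasoned that a single ring nitrogen would give only modest activation of C7. It judged that the phenoxide would be a weak nucleophile even in the gas phase. Chloride was thought to be a fairly good leaving group. It expected weak contacts between the partners to be given up as O2 moved onto C7, and it reasoned that this loss would add to the barrier. From these points the forecaster inferred one value for the barrier.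

And the geometry? The forecaster reasoned that a poor nucleophile on a modestly activated ring should give a transition state late in the attack of oxygen. It expected the carbon-oxygen bond to be well formed there, though longer than a normal single bond. It expected C7-Cl8 to be stretched while C7 puckered and chloride began to leave.

What has to be known before any number can be weighed? Where it comes from, and how it is counted. The neural network potential OrbMol v2 produced both geometries and energies. Values are gas-phase electronic energy, counted from the partners' complex.

How high, then, is the climb? The step needs a 21.4 kcal/mol barrier. The blind forecast of 21.0 kcal/mol for the barrier lay 0.4 kcal/mol too low. One arrangement and conformer of the partners was followed, and a lower one is not ruled out.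

What does the whole step yield in energy? The computation finds a reaction energy of -20.9 kcal/mol from start to end of the path, where the products lie together as one complex.

Next come the bonds and the charges, and their scale has to be defined. GFN2-xTB supplied the Wiberg bond orders and the charges. How does charge stand between the partners? The phenoxide has given up electron density at the transition state, and the substrate has taken up electron density at the transition state.

What of the new bond? The product has a C7-O2 separation of 1.37 Å in the path's last minimum, and the computed saddle point has C7-O2 of length 1.85 Å at the saddle point. The guess of 1.85 Å for C7-O2 was right to the printed digit. For the two bonds at O2, the computation shows C7-O2 with a bond order of 0.47 and C5-O2 with a bond order of 1.22.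

That leaves the bond to chlorine, with C7-Cl8 with a bond order of 0.86. Its length remains to be known. The reactant shows C7-Cl8 at 1.75 Å at the path's reactant end, and the saddle point shows a C7-Cl8 distance of 1.82 Å at the transition state. The guess of 2.10 Å for C7-Cl8 turned out 0.28 Å too long. The potential aims to copy ωB97M-V in def2-TZVPD. To agree with DFT on steps of this kind, the energy of the saddle point was lowered by three tenths of a kcal/mol.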